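`C1C[C@H](C)[N:2](CCNC(=O)/C=C/c2cc(OC)c(OC)c(c2)OC)CC1.C[CH2:1][Br:8]`

The bonds at stake are N2-C1 and C1-Br8, and the reaction they belong to is this one: `C1C[C@H](C)[N:2](CCNC(=O)/C=C/c2cc(OC)c(OC)c(c2)OC)CC1.C[CH2:1][Br:8]>>COc1cc(/C=C/C(=O)NCC[N@+:2]2([CH2:1]C)CCCC[C@@H]2C)cc(OC)c1OC.[Br-:8]`. N2-C1 forms and C1-Br8 breaks. On the left N2 is a neutral ring nitrogen with three bonds to carbon, and C1 is the methylene carbon of the bromoethane. On the right N2 carries four bonds to carbon and a formal positive charge, and Br8 stands alone as bromide. In kind, the step is a substitution of halide by a tertiary amine. The amide group, the alkene and the methoxy groups appear unchanged on both sides.

A sceptic who hears "the barrier" of this step asks what the phrase refers to. One saddle point can carry several numbers, all correct. What kind of energy is being quoted? From which zero is it counted? Both have to be settled before a number means anything.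

For the opening figure, barriers count from the isolated molecules, as gas-phase electronic energy, where nothing else is named. The neural network potential OrbMol v2 yielded the energies and geometries. The calculation gives this step a barrier of 22.2 kcal/mol above the isolated molecules, in electronic energy. A single initial conformer stands behind the barrier.

That is a bare number, with no vibrations in it. What happens once they enter? The treatment of the soft vibrations has to be known first. Under low modes after Grimme, each vibration's entropy lies between that of a harmonic oscillator and that of a free rotor, the softer vibrations standing closer to the rotor, while zero-point energy and enthalpy stay harmonic. Free energy (low modes after Grimme, 1 atm and 298 K) instead of electronic energy raises the barrier counted from the isolated molecules by 15.6 kcal/mol. Placed in this kind of energy, the step carries a barrier of 37.8 kcal/mol above the isolated molecules, in free energy.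

The count itself needs scrutiny too. The two partners can be taken apart, as in every number so far, or taken as the pair that they form. How far apart do these two zeros lie? The electronic barrier is 10.0 kcal/mol higher from the partners' complex than from the isolated molecules. On that footing the saddle point has a barrier of 32.2 kcal/mol above the complex of the two partners, in electronic energy. Beside it stands a barrier of 33.4 kcal/mol above the partners' complex, in free energy. The potential was fitted to ωB97M-V in def2-TZVPD.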